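Take `[CH:3]#[N+:8][CH2-:2].C/[CH:7]=[CH:9]/C>>C[C@@H:7]1[CH:3]=[N:8][CH2:2][C@H:9]1C` and ask what sits on the reacting atoms. On the alkene `C/[CH:7]=[CH:9]/C`, C7 and C9 each bear one methyl group and one hydrogen. The step drawn here, read from left to right, is a 1,3-dipolar cycloaddition of a nitrile ylide to an alkene. What is the ylide, then? In `[CH:3]#[N+:8][CH2-:2]` the nitrogen N8 carries the formal positive charge and stands between two carbons: C3, a terminal carbon with one hydrogen, joined to N8 by a triple bond, and C2, a methylene end with the formal negative charge. Which bonds are new on the product side? C3-C7 forms, C2-C9 forms, and C7-C9 drops to a single bond. The product `C[C@@H:7]1[CH:3]=[N:8][CH2:2][C@H:9]1C` is a neutral five-membered ring of four carbons and one nitrogen. There you find a double bond between C3 and N8, and both formal charges are gone. C7 and C9 are drawn as stereocentres. Electronic energies in the gas phase are used throughout; reaction energies are differences between the separate, relaxed molecules of the two sides; only the level of the energy changes: the geometries are those of B3LYP-D3(BJ)/def2-SVP. This step's reaction energy reads -68.7 kcal/mol at B3LYP-D3(BJ)/def2-SVP and -64.1 kcal/mol at B3LYP-D3(BJ)/def2-TZVP: the reaction energy shifts by +4.6 kcal/mol. In this class, with 262 steps counted, the shift has a median of +4.9 kcal/mol, eight of ten from +4.1 kcal/mol to +5.8 kcal/mol; this step is among those counted and lies inside that span. Given a further step of the class, the class's rule gives its reaction energy at B3LYP-D3(BJ)/def2-TZVP as the one at B3LYP-D3(BJ)/def2-SVP plus 4.9 kcal/mol, allowing 0.9 kcal/mol, that span's farthest reach from its median; it is the shift's spread that the margin measures: how near either level comes to the true value is another matter. On this step: -68.7 kcal/mol plus 4.9 kcal/mol gives -63.8 kcal/mol; at B3LYP-D3(BJ)/def2-TZVP the calculation gives -64.1 kcal/mol; the difference, 0.3 kcal/mol, is inside the margin. On the same geometries the more reliable ωB97M-V/def2-TZVP gives this step a reaction energy of -74.9 kcal/mol.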